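`C1C(n2c3ncnc(c3c(C#Cc3c(c[c:9]c(N(C[CH:6]=[CH2:2])C(c4cc(cc(F)c4)C(F)(F)F)=O)c3)C)n2)N)CCN(C1)C`

Student: What happens in this step, and how do I read it off the structures?

Tutor: At the saddle point, how far is C2 from C9, and what does getting there cost? Begin with the reaction as drawn: `C1C(n2c3ncnc(c3c(C#Cc3c(c[c:9]c(N(C[CH:6]=[CH2:2])C(c4cc(cc(F)c4)C(F)(F)F)=O)c3)C)n2)N)CCN(C1)C>>c1nc2n(C3CCN(C)CC3)nc(C#Cc3c(c[c:9]4[CH2:2][CH:6]CN(C(c5cc(F)cc(c5)C(F)(F)F)=O)c4c3)C)c2c(n1)N`. The change drawn is an attack of an aryl radical on an allyl group that closes a six-membered ring.

In the reactant, C9 is the aryl carbon with the unpaired electron. One neighbour of C9 is a ring carbon bearing hydrogen; the other bears the amide nitrogen. That nitrogen also carries a carbonyl group, attached to a ring with fluorine and a trifluoromethyl group, and a methylene group joined to C6. C6 is double-bonded to the terminal carbon C2. The methyl group and the alkyne stand on ring carbons that are not bonded to C9.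

C2-C9 forms, and as drawn no bond breaks. C2-C6 drops to a single bond, and in the product the unpaired electron stands on C6.

How long is the new bond at the transition state? The optimised structures have C2-C9 measuring 2.31 Å at the saddle and C2-C9 at 1.51 Å at the path's end. What length does the allyl double bond have in each picture? It measures C2-C6 at 1.32 Å at the path's start, then C2-C6 at 1.35 Å at the transition state, and C2-C6 at 1.49 Å at the product end of the path.

Now the energies: the scale is gas-phase free energy (1 atm, 298 K, Grimme's treatment of low modes), from the starting minimum. The neural network potential OrbMol v2 yielded both geometries and energies. How high is the climb to the transition state? The calculation finds a 6.2 kcal/mol barrier. And where does the step finish? It comes out with a reaction energy of -38.7 kcal/mol, from start to end of the path. The path was followed from one starting conformer. The potential approximates ωB97M-V in def2-TZVPD.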